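Notes to self on one step, so I can rebuild the reasoning later: `COC(=O)[C:9]1=[CH:7][C@H:3]2[C:5](=O)[O:8][C@@H:11]1[C:4](C)=[C:10]2Br>>COC(=O)[c:9]1[cH:7][cH:3][c:10](Br)[c:4](C)[cH:11]1.O=[C:5]=[O:8]`.

The forecaster thought of this as a bicyclic lactone that should expel its carbon dioxide bridge and leave the six remaining carbons as a benzene ring. As drawn, from left to right, this step is a retro-Diels-Alder loss of carbon dioxide from the bicyclic adduct of a 2-pyrone and an alkyne.

Reading the drawing before anything else. The six-membered carbon ring carries a two-atom bridge across opposite corners. C3 and C11 are the bridgeheads. C5 holds the carbonyl oxygen and is bonded to C3, and O8 links C5 to C11. The ester group sits on C9, the methyl group on C4 and the bromine on C10. C7-C9 and C10-C4 are the two bonds drawn double in the reactant. As drawn, two bonds break, C3-C5 and C11-O8, and C5 and O8 leave as carbon dioxide. The fragments on the right are `COC(=O)c1ccc(Br)c(C)c1` and `O=C=O`. The ester group, the bromine and the methyl group all stay on their carbons in the new ring.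

Now the forecast. The forecaster judged the carbon-oxygen bond to be the weaker and more polarizable of the two bridge bonds. It reasoned that C3-C5 would stay tied to a carbon dioxide fragment that still had to reorganize toward linearity. It expected both bonds to be stretched at the transition state, with C3-C5 the longer of the two in absolute terms. The forecaster argued that the gain of the benzene ring should make the step strongly exergonic. That should put the transition state roughly midway between the two ends. The forecaster thought that the ester group on C9 could accept electron density from the forming ring, which should slightly lower the barrier. The forecaster concluded with one figure for the free energy of activation.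

Now the calculation, geometry to begin with. What happens to the carbon-carbon bridge bond? The optimised structures have a C3-C5 distance of 1.55 Å at the reactant end of the path and a C3-C5 distance of 1.77 Å at the transition state. The forecast of 2.20 Å for C3-C5 came out 0.43 Å too long.

The carbon-oxygen bridge bond is the next one to look at. Here the calculation has a C11-O8 distance of 1.46 Å at the reactant end of the path and a C11-O8 distance of 1.92 Å at the transition state. The forecast of 2.10 Å for C11-O8 came out 0.18 Å too long. The guess that C3-C5 would be longer than C11-O8 at the transition state did not hold.

What motion belongs to the saddle point? The transition state carries a single imaginary frequency of 580i cm-1. C3-C5 makes up 48% of the stretching of the two breaking bonds in the imaginary mode, and C11-O8 makes up 52% of the stretching of the two breaking bonds in the imaginary mode. The path runs in one stage.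

A note on the scheme, for everything that comes now: the bond orders are of Wiberg's kind, in the IAO basis and the charges are IAO charges, at B3LYP-D3(BJ)/def2-SVP.

Charges on the two bridge atoms come up briefly. The reactant end of the path has a charge of -0.33 e on O8 at the reactant end of the path and a charge of 0.52 e on C5. The transition state has a charge of -0.39 e on O8 at the transition state and a charge of 0.53 e on C5.

What does the carbon ring look like at that point? Among the ring bonds drawn single in the reactant, the calculation has C3-C7 with a bond order of 1.12, C3-C10 with a bond order of 1.09 and C9-C11 with a bond order of 1.14. The fourth of this set is C11-C4 with a bond order of 1.14. The two bonds drawn double show C7-C9 with a bond order of 1.62 and C10-C4 with a bond order of 1.63. The departing fragment has O8-C5 with a bond order of 1.41.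

Back to the two bonds that break, and how far each has come. The bond order of C3-C5 at the transition state, 0.62, is larger than that of C11-O8, 0.45. C3-C5 has covered 30% of the way to its product bond order at the transition state, and C11-O8 has covered 50% of the way to its product bond order. At the transition state, C3-C5 is less advanced than C11-O8. The two breaking bonds have made 40% of their change in bond order on average at the transition state. The blind forecast that the transition state would be central holds: the saddle point is central.

Energies come last in these notes. Energies are given in free energy (low modes after Grimme, 1 M) at B3LYP-D3(BJ)/def2-TZVP//B3LYP-D3(BJ)/def2-SVP in the gas phase, unless something else is named, and a barrier is counted from the reactant at its lowest located minimum. Between the two sides of the drawn reaction stands a -62.9 kcal/mol reaction energy in free energy (low modes after Grimme, 1 M) between the separate, relaxed molecules of the two sides at B3LYP-D3(BJ)/def2-TZVP//B3LYP-D3(BJ)/def2-SVP in the gas phase. For the step itself, the calculation has a barrier of 11.6 kcal/mol in free energy (low modes after Grimme, 1 M) above the reactant at its lowest located minimum at B3LYP-D3(BJ)/def2-TZVP//B3LYP-D3(BJ)/def2-SVP in the gas phase. The blind forecast of 24.0 kcal/mol for the barrier in free energy (low modes after Grimme, 1 M) above the reactant at its lowest located minimum at B3LYP-D3(BJ)/def2-TZVP//B3LYP-D3(BJ)/def2-SVP in the gas phase came out 12.4 kcal/mol too high. For steps of this kind the more reliable ωB97M-V/def2-TZVP puts the reaction energy about 9 kcal/mol higher than B3LYP-D3(BJ)/def2-TZVP does, which would make it about -54 kcal/mol in free energy for this step. For steps of this kind ωB97M-V/def2-TZVP puts the barrier about 6 kcal/mol higher than B3LYP-D3(BJ)/def2-TZVP does.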